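Read from the drawing, the reactant `C[C:1]#[N+:4][N-:6][C:5](=[O:8])c1cccnc1` is an open chain of reacting atoms with two substituents. A methyl group sits on C1, and C1 is joined to N4 by a formal triple bond. N4 carries a formal positive charge, and its neighbour N6 carries a formal negative charge. N6 is bonded to C5, the carbonyl carbon. C5 holds O8 by a double bond and also bears a pyridine ring. The two substituents thus stand on C1 and on C5, the carbon atoms at which the chain is to be linked through O8.

With the labels on, the step reads `C[C:1]#[N+:4][N-:6][C:5](c1cccnc1)=[O:8]>>C[c:1]1[n:4][n:6][c:5](-c2cccnc2)[o:8]1`. The step drawn here, read from left to right, is a ring closure of an N-acyl nitrile imine to a 1,3,4-oxadiazole. For the bonds discussed below, the charges are IAO charges and the bond orders are of Wiberg's kind, in the IAO basis.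

The drawn product `C[c:1]1[n:4][n:6][c:5](-c2cccnc2)[o:8]1` holds a five-membered ring, which carries the methyl group and the pyridine ring as substituents. The formal charges of the reactant are gone from it. One bond forms as drawn: C1-O8 is the new bond. In the drawing, C5-O8 drops to a single bond, and N6-C5 gains double-bond character. C1-N4, triple in the reactant, is a ring bond in the drawn product.

All of this can be read from the structures. What they leave open concerns the path from one end to the other and the energy along it. For those energies, the level is B3LYP-D3(BJ)/def2-SVP in the gas phase and the energies are given in electronic energy, unless something else is named; a barrier is counted from the minimum at the reactant end of the path.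

Where does the transition state lie? The transition state comes at 26% of the stretch of the path in which the bonds change. The distance to watch at that place is C1-O8, between the carbon bearing the methyl group and the carbonyl oxygen. 26% into the stretch of the path in which the bonds change, the electronic energy at B3LYP-D3(BJ)/def2-SVP in the gas phase stands at 6.8 kcal/mol above the minimum at the reactant end of the path; C1-O8 is 2.31 Å long (bond order 0.21).

How far has the bond change come at this point of the path? Judged by how far the bond change has come at the transition state, 16% (under 40% early, over 60% late), the transition state is early; the per cent of the stretch says where it lies on the way, which is another measure.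

How high is the barrier to the closure of the ring? The calculation gives a barrier of 6.8 kcal/mol in electronic energy above the minimum at the reactant end of the path at B3LYP-D3(BJ)/def2-SVP in the gas phase. Beside it stands a barrier of 4.9 kcal/mol in electronic energy above the minimum at the reactant end of the path at ωB97M-V/def2-TZVP//B3LYP-D3(BJ)/def2-SVP in the gas phase.

Where along the stretch does C1-O8 reach the midpoint of its change? C1-O8 reaches half of its change at 61% of the stretch of the path in which the bonds change. The path runs in one stage.

The bond to look at is C1-O8. 98% into the stretch of the path in which the bonds change, the electronic energy at B3LYP-D3(BJ)/def2-SVP in the gas phase stands at 22.6 kcal/mol below the minimum at the reactant end of the path; C1-O8 is 1.46 Å long (bond order 1.00). The point at 98% of that stretch is not the path's end: its energy stands 9.0 kcal/mol above the minimum at the product end of the path. The step has a reaction energy of -31.6 kcal/mol in electronic energy between the minima at the two ends of the path at B3LYP-D3(BJ)/def2-SVP in the gas phase. B3LYP-D3(BJ)/def2-SVP puts this step's reaction energy too high: on the same geometries ωB97M-V/def2-TZVP gives -39.6 kcal/mol.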